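In the step `C[C@]1(Br)C[C@H:9]2[CH:3]=[CH:6][C@@H:1]1[C:8](=O)[O:7]2>>O=[C:8]=[O:7].C[C@]1(Br)C[CH:9]=[CH:3][CH:6]=[CH:1]1`, C1 carries the carbonyl carbon C8 and stands next to the ring carbon that bears the methyl group and the bromine. C9 carries the ring oxygen O7 and stands next to a methylene group. C8 and O7 form an ester bridge from C1 to C9, and the ring double bond joins C3 and C6.

Which bonds change? Reading the two sides against each other, C1-C8 and C9-O7 break. C6-C3 drops to a single bond, C1-C6 and C3-C9 each rise to a double bond, and O7-C8 gains double-bond character. The step drawn here, read from left to right, is a retro-Diels-Alder loss of carbon dioxide from the bicyclic adduct of a 2-pyrone and an alkene.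

Where do the structures come from? The saddle point and the minima on both sides were optimised at B3LYP-D3(BJ)/def2-SVP in the gas phase, and every other level is a single point on those structures. That leaves three questions open. How high is the barrier at each level? What does each level give for the reaction energy? By how much does each barrier differ from the value at the geometry's own level?

The barrier comes first. Unless something else is named, barriers are counted from the reactant at its lowest located minimum and given in electronic energy, in the gas phase, at B3LYP-D3(BJ)/def2-SVP. For the geometry's own level, the calculation arrives at a 30.3 kcal/mol barrier at B3LYP-D3(BJ)/def2-SVP in the gas phase, in electronic energy, above the reactant at its lowest located minimum. A change of basis set alone brings a 29.5 kcal/mol barrier at B3LYP-D3(BJ)/6-31G(d)//B3LYP-D3(BJ)/def2-SVP in the gas phase, in electronic energy, above the reactant at its lowest located minimum. Another basis set gives a 27.7 kcal/mol barrier at B3LYP-D3(BJ)/def2-TZVP//B3LYP-D3(BJ)/def2-SVP in the gas phase, in electronic energy, above the reactant at its lowest located minimum. A second functional yields a 35.7 kcal/mol barrier at PBE0-D3(BJ)/def2-SVP//B3LYP-D3(BJ)/def2-SVP in the gas phase, in electronic energy, above the reactant at its lowest located minimum. A third functional comes with a 37.6 kcal/mol barrier at ωB97X-D/def2-SVP//B3LYP-D3(BJ)/def2-SVP in the gas phase, in electronic energy, above the reactant at its lowest located minimum. On its second basis set, the same saddle point stands at a 35.4 kcal/mol barrier at ωB97X-D/def2-TZVP//B3LYP-D3(BJ)/def2-SVP in the gas phase, in electronic energy, above the reactant at its lowest located minimum.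

Now the reaction energy, in the same sequence of levels. The geometry's own level assigns the step a -7.1 kcal/mol reaction energy at B3LYP-D3(BJ)/def2-SVP in the gas phase, in electronic energy, between the separate, relaxed molecules of the two sides. The first change of basis set brings a -6.0 kcal/mol reaction energy at B3LYP-D3(BJ)/6-31G(d)//B3LYP-D3(BJ)/def2-SVP in the gas phase, in electronic energy, between the separate, relaxed molecules of the two sides. The other basis set gives a -13.5 kcal/mol reaction energy at B3LYP-D3(BJ)/def2-TZVP//B3LYP-D3(BJ)/def2-SVP in the gas phase, in electronic energy, between the separate, relaxed molecules of the two sides. The second functional yields a 0.6 kcal/mol reaction energy at PBE0-D3(BJ)/def2-SVP//B3LYP-D3(BJ)/def2-SVP in the gas phase, in electronic energy, between the separate, relaxed molecules of the two sides. The third functional comes with a -2.9 kcal/mol reaction energy at ωB97X-D/def2-SVP//B3LYP-D3(BJ)/def2-SVP in the gas phase, in electronic energy, between the separate, relaxed molecules of the two sides. Its second basis set gives a -8.8 kcal/mol reaction energy at ωB97X-D/def2-TZVP//B3LYP-D3(BJ)/def2-SVP in the gas phase, in electronic energy, between the separate, relaxed molecules of the two sides.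

How far does each barrier lie from the value at the geometry's own level? For the first change of basis set, going from B3LYP-D3(BJ)/def2-SVP to B3LYP-D3(BJ)/6-31G(d)//B3LYP-D3(BJ)/def2-SVP, in electronic energy in the gas phase, moves the barrier, counted from the reactant at its lowest located minimum, by 0.8 kcal/mol: the two values count as about the same. For the other basis set, going from B3LYP-D3(BJ)/def2-SVP to B3LYP-D3(BJ)/def2-TZVP//B3LYP-D3(BJ)/def2-SVP, in electronic energy in the gas phase, lowers the barrier, counted from the reactant at its lowest located minimum, by 2.6 kcal/mol. For the second functional, going from B3LYP-D3(BJ)/def2-SVP to PBE0-D3(BJ)/def2-SVP//B3LYP-D3(BJ)/def2-SVP, in electronic energy in the gas phase, raises the barrier, counted from the reactant at its lowest located minimum, by 5.4 kcal/mol. For the third functional, going from B3LYP-D3(BJ)/def2-SVP to ωB97X-D/def2-SVP//B3LYP-D3(BJ)/def2-SVP, in electronic energy in the gas phase, raises the barrier, counted from the reactant at its lowest located minimum, by 7.3 kcal/mol. On its second basis set, going from B3LYP-D3(BJ)/def2-SVP to ωB97X-D/def2-TZVP//B3LYP-D3(BJ)/def2-SVP, in electronic energy in the gas phase, raises the barrier, counted from the reactant at its lowest located minimum, by 5.1 kcal/mol.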